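How much does the barrier of this step, `N#CC[N:3]=[N+:7]=[N-:1].FC(F)C[C:8]#[CH:4]>>N#CC[n:3]1[n:7][n:1][cH:4][c:8]1CC(F)F`, depend on the level of theory?

Let us begin with the bonds. N3-C8 and N1-C4 are the two that form: N3, the azide nitrogen carrying the cyanomethyl group, bonds to C8, the alkyne carbon carrying the difluoroethyl chain, and N1, the end nitrogen of the azide, bonds to C4, the terminal alkyne carbon. Nothing drawn is cut. N7 stays between N3 and N1, and C8-C4 remains, a triple bond in the alkyne and a ring bond in the product. The product is drawn as a five-membered ring of three nitrogens and two carbons, with the cyanomethyl group on N3, the difluoroethyl chain on C8 and a hydrogen on C4.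

The step drawn here, read from left to right, is a 1,3-dipolar cycloaddition of an azide to an alkyne.

At the saddle point, the reacting atoms N3, N7, N1, C4 and C8 form a ring of five atoms.

Now to your question. The saddle point and the minima on both sides were optimised at B3LYP-D3(BJ)/def2-SVP, the geometry's own level. Each of the four further levels is a single point on those structures. What does each of them do to the barrier? Does a change of basis set alone make a difference here? How high is the barrier at each level, and what becomes of the reaction energy?

We need a common convention before any energy: unless something else is named, barriers are counted from the separated molecules and given in electronic energy, in the gas phase, at B3LYP-D3(BJ)/def2-SVP.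

Let us take the shifts one at a time, keeping the two levels with the same functional side by side. Set against B3LYP-D3(BJ)/def2-SVP, PBE0-D3(BJ)/def2-SVP//B3LYP-D3(BJ)/def2-SVP moves the barrier, counted from the separated molecules, by 0.3 kcal/mol: the two values count as about the same; both barriers are in electronic energy in the gas phase. With the same functional and the other basis set, the picture is this: set against B3LYP-D3(BJ)/def2-SVP, PBE0-D3(BJ)/def2-TZVP//B3LYP-D3(BJ)/def2-SVP raises the barrier, counted from the separated molecules, by 4.7 kcal/mol; both barriers are in electronic energy in the gas phase. Another functional comes next: set against B3LYP-D3(BJ)/def2-SVP, ωB97X-D/def2-SVP//B3LYP-D3(BJ)/def2-SVP raises the barrier, counted from the separated molecules, by 4.3 kcal/mol; both barriers are in electronic energy in the gas phase. That leaves one level: set against B3LYP-D3(BJ)/def2-SVP, M06-2X/def2-TZVP//B3LYP-D3(BJ)/def2-SVP raises the barrier, counted from the separated molecules, by 10.0 kcal/mol; both barriers are in electronic energy in the gas phase.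

Now the barriers themselves, in the same order. The computed value to start from is an 11.2 kcal/mol barrier at B3LYP-D3(BJ)/def2-SVP in the gas phase, in electronic energy, above the separated molecules. The first single point gives an 11.5 kcal/mol barrier at PBE0-D3(BJ)/def2-SVP//B3LYP-D3(BJ)/def2-SVP in the gas phase, in electronic energy, above the separated molecules. Beside it stands a 15.9 kcal/mol barrier at PBE0-D3(BJ)/def2-TZVP//B3LYP-D3(BJ)/def2-SVP in the gas phase, in electronic energy, above the separated molecules. Then comes a 15.5 kcal/mol barrier at ωB97X-D/def2-SVP//B3LYP-D3(BJ)/def2-SVP in the gas phase, in electronic energy, above the separated molecules. The series closes with a 21.2 kcal/mol barrier at M06-2X/def2-TZVP//B3LYP-D3(BJ)/def2-SVP in the gas phase, in electronic energy, above the separated molecules.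

The reaction energy remains, from the azide and the alkyne to the drawn ring, again in that order. The geometry's own level yields a -76.7 kcal/mol reaction energy at B3LYP-D3(BJ)/def2-SVP in the gas phase, in electronic energy, between the separate, relaxed molecules of the two sides. The first single point gives a -85.8 kcal/mol reaction energy at PBE0-D3(BJ)/def2-SVP//B3LYP-D3(BJ)/def2-SVP in the gas phase, in electronic energy, between the separate, relaxed molecules of the two sides. Beside it stands a -78.1 kcal/mol reaction energy at PBE0-D3(BJ)/def2-TZVP//B3LYP-D3(BJ)/def2-SVP in the gas phase, in electronic energy, between the separate, relaxed molecules of the two sides. Then comes a -83.2 kcal/mol reaction energy at ωB97X-D/def2-SVP//B3LYP-D3(BJ)/def2-SVP in the gas phase, in electronic energy, between the separate, relaxed molecules of the two sides. The series closes with a -71.5 kcal/mol reaction energy at M06-2X/def2-TZVP//B3LYP-D3(BJ)/def2-SVP in the gas phase, in electronic energy, between the separate, relaxed molecules of the two sides.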